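The step reads as follows: `Cc1cccc(Cn2nnn(-c3cc[c:7]([Br:6])cc3)c2=O)c1.[Cu:1]<-1([N:4]2C(CCC2)=[O:2])<-[NH:5](C)CC[NH:3]1C>>[Cu:1]<-1([N:4]2CCCC2=[O:2])([Br:6])([c:7]2ccc(-n3nnn(Cc4cc(C)ccc4)c3=O)cc2)<-[NH:5](C)CC[NH:3]1C`. The neural network potential OrbMol v2 gave both geometries and energies. The walk starts at the methyl group on the first benzene ring, whose methylene link leads to a nitrogen of a five-membered ring built from four nitrogens and one carbonyl carbon. Another nitrogen of that ring carries the second benzene ring, and at the para position of this ring stands C7, which bears Br6. The walk now reaches the metal. In the starting complex Cu1 bears dimethylethylenediamine and a deprotonated pyrrolidinone. The pyrrolidinone is a five-membered ring whose nitrogen N4 has a single bond to Cu1, and the ring carbon next to N4 carries the carbonyl oxygen O2. The diamine has a two-carbon chain between its nitrogens, each of which carries a methyl group and a hydrogen, H3 on one and H5 on the other. An arrow in the drawing is a bond whose two electrons come from the ligand. Both amine nitrogens hold Cu1 in this way.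

What happens here is an oxidative addition of an aryl halide to a neutral copper complex. In the drawing Cu1-C7 and Cu1-Br6 form, and C7-Br6 breaks. The drawing leaves several matters open. Where do the partners sit at the start? How far does C7 part from Br6 in the transition structure, and how firmly does Cu1 already hold both atoms there? Does O2 come within reach of the amine hydrogens H3 and H5? What does the climb cost, and where does the step end?

The shape comes first. At the start the two molecules form one complex. At the start the aryl halide lies beside the complex and is not bound to Cu1, so the barrier holds its whole approach. C7-Br6 is 1.90 Å before the step, 2.24 Å in the transition state and 3.01 Å after the step. Cu1-C7 is 2.03 Å at the saddle and 1.90 Å after the step, and at the saddle point Cu1-Br6 is 2.35 Å, after the step 2.34 Å. The angle C7-Cu1-Br6 runs from 61° at the transition state to 90° after the step, and the angle N4-Cu1-C7 is 99° in the transition state and 84° after the step. Cu1-N4 passes from 1.98 Å at the saddle point to 1.91 Å after the step. Before the step H5···O2 is 4.9 Å, at the transition state 1.9 Å, after the step 2.1 Å, and the distance H3···O2 passes from 1.9 Å through 2.0 Å at the transition state to 2.5 Å.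

The energies follow. OrbMol v2 aims to copy ωB97M-V/def2-TZVPD; a small network taught at that level on like steps corrected the electronic energies. All three points were computed with paired spins, as a singlet. Counting starts at the starting form, with gas-phase electronic energy. The step passes through a saddle point 18.6 kcal/mol above the start. The barrier starts from a single arrangement and conformer of the partners, and a lower one may exist. The step ends 9.4 kcal/mol above its start, which leaves 9.2 kcal/mol for the reverse step. The earlier and later steps of the cycle were not computed. One nitrogen of the chelating ligand is held only loosely by copper once this step has ended.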